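The bonds to be made and broken stand on the labelled reaction `[BH3-:3][NH3+:5].COc1ccc(C[CH:9]=[O:4])cc1>>[BH2:3][NH2:5].COc1ccc(C[CH2:9][OH:4])cc1`: H5-O4 and H3-C9 form, H5-N5 and B3-H3 break, and C9-O4 drops to a single bond. The step drawn here, read from left to right, is a transfer of two hydrogens from an amine borane to a carbonyl group. The amine borane `[BH3-:3][NH3+:5]` consists of a boron atom, B3, and a nitrogen atom, N5, joined to each other. B3 bears three hydrogens, H3 among them, and a formal negative charge. N5 bears three hydrogens, H5 among them, and a formal positive charge. Neither atom carries any other substituent, and H5 and H3 stand on neighbouring atoms. The carbonyl partner `COc1ccc(C[CH:9]=[O:4])cc1` is an aldehyde. Its carbonyl carbon, C9, bears one hydrogen and a methylene group and is doubly bonded to O4, which bears nothing else. The methylene group links C9 to a six-membered benzene ring, and a methoxy group stands para to that link on the ring. None of the atoms of the ring or of the methoxy group carries a label, and no bond among them changes. H5 passes from N5 to O4, and H3 passes from B3 to C9. New in `COc1ccc(C[CH2:9][OH:4])cc1`, a primary alcohol, is the hydroxyl group at O4, which bears the former H5, and C9 now bears two hydrogens, the former H3 among them. In `[BH2:3][NH2:5]`, B3 and N5 each bear two hydrogens and neither carries a formal charge. Barriers from the complex of the two partners, in electronic energy, in the gas phase, on geometries optimised at B3LYP-D3(BJ)/def2-SVP. Counted from the separated molecules this step's barrier at B3LYP-D3(BJ)/def2-SVP is negative, -5.3 kcal/mol: the two first bind to a complex 15.3 kcal/mol below them, and the saddle point still lies below where they started; so the barriers here count from that complex. Keep basis-set superposition in mind: with a double-zeta basis, partners that sit close use each other's basis functions, so the complex and the saddle point both come out a few kcal/mol too low relative to the separated molecules. This step's barrier reads 10.0 kcal/mol at B3LYP-D3(BJ)/def2-SVP and 14.0 kcal/mol at ωB97M-V/def2-TZVP, a move by +4.0 kcal/mol. Among the 155 steps of its class computed alike the median move is +3.4 kcal/mol; between +2.4 kcal/mol and +4.3 kcal/mol lie eight of ten: this step lies inside that span. Add the class's median to a barrier at B3LYP-D3(BJ)/def2-SVP: in eight of ten or more of these steps the sum lay within 1.0 kcal/mol of the barrier at ωB97M-V/def2-TZVP; on a next step of the class allow for as much. On this step itself 10.0 kcal/mol with the median added gives 13.4 kcal/mol, 0.6 kcal/mol from the 14.0 kcal/mol at ωB97M-V/def2-TZVP: within that allowance; without the median added the miss is 4.0 kcal/mol; this step is itself among the 155 steps counted.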